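`c1csc([C:6]#[N+:2][O-:5])c1.CCN(C)[C:1]#[N:3]`

The ring in which the bonds change has five atoms, C6, N2, O5, C1 and N3, and a sceptic reads them off the drawing: `c1csc([C:6]#[N+:2][O-:5])c1.CCN(C)[C:1]#[N:3]>>CCN(C)[c:1]1[o:5][n:2][c:6](-c2cccs2)[n:3]1`. Count them again: three come from the molecule with the thiophene ring, two from the other. In `[O-:5][N+:2]#[C:6]c1cccs1`, C6 carries the thiophene ring and is drawn with a triple bond to N2; N2 bears the formal plus charge and is bonded to O5, which bears the formal minus charge. In `CCN(C)[C:1]#[N:3]`, C1 carries the nitrogen with the methyl and ethyl groups and is drawn with a triple bond to N3. On the right, `CCN(C)[c:1]1[n:3][c:6](-c2cccs2)[n:2][o:5]1` has the five atoms in one ring, in the sequence C1, O5, N2, C6, N3. The thiophene ring stays on C6, and the nitrogen with the methyl and ethyl groups stays on C1. The formal charges on N2 and O5 are gone as drawn.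

Two bonds form, C6-N3 and O5-C1, and each joins one molecule to the other. Check the connections with care: the cyano nitrogen N3 goes to C6, and the cyano carbon C1 goes to the oxygen O5. The step drawn here, read from left to right, is a 1,3-dipolar cycloaddition of a nitrile oxide to a cyano group.

The drawing is silent on cost and on timing; for those the calculation has to be asked. What follows is electronic energy at B3LYP-D3(BJ)/def2-SVP in the gas phase, with each barrier counted from the complex of the two partners, wherever nothing else is named. By bond order is meant the Wiberg bond order in the IAO basis.

Take C6-N3 and O5-C1, the two contacts that the drawing demands. How long are they on the climb, and what is the energy there? The point at 3% of the stretch of the path in which the bonds change has an electronic energy at B3LYP-D3(BJ)/def2-SVP in the gas phase of 12.8 kcal/mol above the complex of the two partners, with 2.31 Å for C6-N3 (bond order 0.08), 2.65 Å for O5-C1 (0.05).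

How high is the barrier itself? The calculation gives a barrier of 17.6 kcal/mol in electronic energy above the complex of the two partners at B3LYP-D3(BJ)/def2-SVP in the gas phase. Beside it stands a barrier of 19.3 kcal/mol in electronic energy above the complex of the two partners at ωB97M-V/def2-TZVP//B3LYP-D3(BJ)/def2-SVP in the gas phase.

Where does the transition state lie? The transition state lies at 26% of the stretch of the path in which the bonds change. Judged by how far the bond changes have come at the transition state, 21% on average (under 40% early, over 60% late), the transition state is early; the per cent of the stretch says where it lies on the way, which is another measure. The path runs in one stage.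

Do C6-N3 and O5-C1 change together or one after the other? Along the path O5-C1 lags behind C6-N3. Where exactly does each bond pass the middle of its change? C6-N3 reaches half of its change at 41% of the stretch of the path in which the bonds change, and O5-C1 reaches half of its change at 65% of that stretch.

What do C6-N3 and O5-C1 measure beyond the transition state? The point at 49% of the stretch of the path in which the bonds change has an electronic energy at B3LYP-D3(BJ)/def2-SVP in the gas phase of 6.6 kcal/mol above the complex of the two partners, with 1.66 Å for C6-N3 (bond order 0.78), 2.17 Å for O5-C1 (0.38). From the point at 49% of that stretch the energy has 60.7 kcal/mol yet to fall to the minimum at the product end of the path. The step as a whole carries a -54.1 kcal/mol reaction energy in electronic energy between the minima at the two ends of the path at B3LYP-D3(BJ)/def2-SVP in the gas phase.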